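Start with the bonds to be made and broken, and read them from the atom labels: `COc1ccc([CH:9]=[N+:2]=[N-:4])cc1.Br[C:8]#[CH:7]>>COc1ccc([C@@H:9]2[N:2]=[N:4][C:8](Br)=[CH:7]2)cc1`. As drawn, from left to right, this step is a 1,3-dipolar cycloaddition of a diazo compound to an alkyne. Which bonds do you have to make? Two of them: C9-C7 and N4-C8. And which do you have to break? As drawn, none is broken outright. What you see instead is two multiple bonds giving up one bond each: C9-N2 drops to a single bond, and the triple bond C7-C8 becomes a double bond. N2-N4 is drawn as a double bond on both sides of the arrow.

What are the two molecules? One is `COc1ccc([CH:9]=[N+:2]=[N-:4])cc1`, the diazo compound, with its reacting atoms in a chain: C9, N2, N4. C9 carries one hydrogen and a benzene ring, and that ring bears a methoxy group para to C9. As drawn, N2 has the formal positive charge and N4 the formal negative charge. The other is `[CH:7]#[C:8]Br`, bromoacetylene, the alkyne, with just two carbons. C8 bears the bromine and C7 the hydrogen. No bond of the benzene ring or of the methoxy group is on your list of changes, and neither is the carbon-bromine bond.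

Which end of the alkyne meets which end of the chain? C9 joins C7, the carbon with the hydrogen, and N4 joins C8, the carbon with the bromine. What do you have at the end? You have `COc1ccc([C@H:9]2[CH:7]=[C:8](Br)[N:4]=[N:2]2)cc1`, with a new five-membered ring of C9, N2, N4, C8 and C7 and no formal charges left. C9 now bears four different neighbours, its hydrogen, the benzene ring, N2 and C7, and is drawn as a stereocentre.

In this class two molecules meet at the saddle point; level, geometries and harmonic frequencies: B3LYP-D3(BJ)/def2-SVP; ideal gases, 298.15 K, 1 atm each; barriers count from the separated molecules. From electronic to Gibbs free energy a barrier adds three changes: zero-point energy, thermal enthalpy, and entropy times minus the temperature. A correction of +11.4 kcal/mol leads from 11.5 kcal/mol in electronic energy to 22.9 kcal/mol in free energy. Two molecules become one unit at the saddle point, so free motion turns into vibration: the entropy term alone comes to +11.1 kcal/mol. In the 227 reactions counted for this class the median correction is +12.8 kcal/mol, four in five from +11.6 kcal/mol to +14.4 kcal/mol; here it lies under that range. Adding 12.8 kcal/mol to the electronic barrier of each of these reactions gave the one in free energy to within 1.6 kcal/mol in at least four cases in five: the margin to keep. 11.5 kcal/mol plus 12.8 kcal/mol makes 24.3 kcal/mol; computed: 22.9 kcal/mol; the gap, 1.4 kcal/mol, lies inside the margin; the margin is the longer of that range's two sides from the median, so a reaction beyond the end nearer the median can still lie inside it.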